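`[CH:1]#[N+:9][NH-:7].O=C(C(F)(F)F)[C:4]1=[CH:2]CCC1`

Bonds to make: C1-C2 and N7-C4, in `[CH:1]#[N+:9][NH-:7].O=C(C(F)(F)F)[C:4]1=[CH:2]CCC1>>O=C(C(F)(F)F)[C@@:4]12CCC[C@@H:2]1[CH:1]=[N:9][NH:7]2`. The step drawn here, read from left to right, is a 1,3-dipolar cycloaddition of a nitrile imine to an alkene.

Reading the left side first. C1 carries one hydrogen and is drawn triple to N9, which bears the plus charge. N9 is joined to N7, which bears the minus charge and one hydrogen. In the other partner, C2 and C4 are the two ends of the double bond in a five-membered carbon ring, and three methylene groups link them around that ring. C2 carries one hydrogen. C4 carries the carbonyl group with its trifluoromethyl group, and that group is drawn unchanged on both sides.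

On the right, C1, C2, C4, N7 and N9 make a new five-membered ring, and it shares C2-C4 with the carbon ring. Nothing is broken outright: C2-C4 drops to a single bond, and C1-N9, drawn triple on the left, is double on the right. The two formal charges are gone. N7 now has its hydrogen, a bond to N9 and a bond to C4. N9 has two neighbours, C1 and N7. C1 has N9, C2 and its hydrogen. Every hydrogen stays on the atom that carried it.

What the drawing leaves open is how the path runs. Two conventions for these notes: by bond order is meant the Wiberg bond order in the IAO basis, by charge the IAO charge. For the energies, unless something else is named, barriers are counted from the complex of the two partners and given in electronic energy, in the gas phase, at B3LYP-D3(BJ)/def2-SVP.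

Where does the transition state lie? 24% of the stretch of the path in which the bonds change lies before the transition state.

The atoms to watch on the climb are C1, C2, N7 and C4. 25% into the stretch of the path in which the bonds change, the electronic energy at B3LYP-D3(BJ)/def2-SVP in the gas phase stands at 4.8 kcal/mol above the complex of the two partners; C1-C2 is 2.21 Å long (bond order 0.31), N7-C4 is 2.61 Å long (0.13).

How high is the transition state? The calculation gives a barrier of 4.8 kcal/mol at B3LYP-D3(BJ)/def2-SVP in the gas phase, in electronic energy, above the complex of the two partners. Beside it stands a barrier of 6.5 kcal/mol at ωB97M-V/def2-TZVP//B3LYP-D3(BJ)/def2-SVP in the gas phase, in electronic energy, above the complex of the two partners.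

How far have the two forming bonds come at the transition state? At the transition state the two forming bonds stand, on average, at 20% of their change in bond order; under 40% counts as early and over 60% as late, so it is early; the per cent of the stretch measures something else, the place on the way.

Which of the two has come further there? C1-C2 is further along than N7-C4 at the transition state.

Do C1-C2 and N7-C4 change together or one after the other? Along the path N7-C4 lags behind C1-C2. C1-C2 is half changed at 37% of the stretch of the path in which the bonds change, and N7-C4 is half changed at 64% of that stretch. The path runs in one stage.

Then C1-C2 and N7-C4 once more, this time beyond the transition state. 74% into the stretch of the path in which the bonds change, the electronic energy at B3LYP-D3(BJ)/def2-SVP in the gas phase stands at 24.8 kcal/mol below the complex of the two partners; C1-C2 is 1.55 Å long (bond order 0.94), N7-C4 is 2.09 Å long (0.57). Careful here: the point at 74% of that stretch is not the path's end: its energy stands 27.8 kcal/mol above the minimum at the product end of the path. The step comes with a -52.6 kcal/mol reaction energy at B3LYP-D3(BJ)/def2-SVP in the gas phase, in electronic energy, between the minima at the two ends of the path.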